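Take a good look at the step on the board today: `[C@H]1(c2c(ccc(F)c2)F)OC[C@H](N2Cc3c(NC(CC)=O)n[nH]c3C2)C[C@@H]1[NH2+:10][C@@](OC(C)(C)C)([O-:5])Oc1ccccc1.c1[nH:2][c:1](ccc1)=[O:9]>>CC(O[C@](Oc1ccccc1)([NH:10][C@@H]1[C@@H](c2cc(ccc2F)F)OC[C@H](N2Cc3c(C2)c(NC(=O)CC)n[nH]3)C1)[OH:5])(C)C.[OH:9][c:1]1[n:2]cccc1`. The forecaster thought first of the charges. It reasoned that N10 as an ammonium and O5 as a bare alkoxide would be very costly in the gas phase. Only the neighbouring ammonium and the contacts from the shuttle should calm that alkoxide.

What happens here is a proton relay by way of 2-pyridone that turns a zwitterionic tetrahedral adduct into the neutral form.

What can you read off the drawing yourself? On the left, the substrate has N10 with H10 and a formal positive charge, and O5 with a formal negative charge. The carbon joined to both also bears a phenoxy and a tert-butoxy group. In the pyridone, N2 bears H2 and C1 bears O9. What has to change? Two bonds form, O5-H2 and H10-O9, and two break, N10-H10 and N2-H2.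

How high should the barrier be? The forecaster reasoned that both contacts to the shuttle should be short and compressed in the reactant. It concluded that little movement of the heavy atoms would be needed, and it guessed the barrier from that.

And what should the transition state look like? The forecaster judged the alkoxide to be the driving force, so H2 should shift from N2 toward O5 early. The pyridone oxygen should gain basicity only as N2 gives up its proton, so H10 should stay mainly on N10. The forecaster expected N2-H2 to be clearly stretched, with H2 close to shared. The forecaster expected H10-O9 to be a long contact and no finished bond.

Now you can open the calculation. The neural network potential OrbMol v2 gave both energies and geometries. Numbers mean gas-phase electronic energy, counted from the minimum at the start of the path; at the reactant end the molecules lie together as a single complex.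

What is the energy balance of the step? Here you have a reaction energy that comes to -1.0 kcal/mol from one end of the path to the other, the products staying together as one complex. And the climb? The calculation arrives at a barrier that comes to 5.5 kcal/mol. The blind guess of 3.0 kcal/mol for the barrier lies 2.5 kcal/mol under the calculated value. The barrier counts from a single conformer and arrangement of the partners, and a lower one is not ruled out.

Let us take H2 next. The reactant has N2-H2 at 1.05 Å at the reactant end of the path. At the transition state you find N2-H2 measuring 1.38 Å at the saddle point. The forecast of 1.30 Å for N2-H2 is 0.08 Å shorter than the calculated value.

What about the partner of that bond? The optimised saddle point shows O5-H2 measuring 1.13 Å in the transition structure, and the product has O5-H2 measuring 1.00 Å at the product end of the path.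

How far have the bonds changed at the saddle point? The Wiberg bond orders were taken from GFN2-xTB. For H2 you read an N2-H2 bond order of 0.33 at the saddle and an O5-H2 bond order of 0.53. For H10 you read an N10-H10 bond order of 0.66 and an H10-O9 bond order of 0.22. Inside the pyridone ring fragment, the same picture has an O9-C1 bond order of 1.36.

Where does H10 stand? The reactant shows N10-H10 measuring 1.05 Å at the reactant end of the path, and the saddle point shows N10-H10 at 1.11 Å in the transition structure. The product has H10-O9 of length 1.00 Å at the product end of the path. At the saddle point you see an H10-O9 distance of 1.46 Å at the saddle. The forecast of 1.45 Å for H10-O9 is 0.01 Å shorter than the calculated value. The potential imitates ωB97M-V with def2-TZVPD. One shift fitted to DFT on similar steps lowered the energy of the saddle point by three tenths of a kcal/mol. Zero-point energy is left out of the electronic energies, while a hydrogen moves in this step.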